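`N#C[C:9]([CH:8]=[CH2:7])=[CH2:3].c1csc([CH:2]=[O:1])c1>>N#C[C:9]1=[CH:8][CH2:7][C@@H:2](c2cccs2)[O:1][CH2:3]1`

`C[C:9]([CH:8]=[CH2:7])=[CH2:3].c1csc([CH:2]=[O:1])c1>>C[C:9]1=[CH:8][CH2:7][C@H:2](c2cccs2)[O:1][CH2:3]1`

As drawn, from left to right, either reaction is a hetero-Diels-Alder reaction of a diene with a heterodienophile.

One change separates the two structures: the group on C9, a cyano group in the cyano member and a methyl group in the methyl member. Each member pairs its diene with the same aldehyde, a thiophene ring carrying a formyl group on the ring carbon next to sulfur; C2 is the formyl carbon and O1 its oxygen. The diene runs C3, C9, C8, C7, with methylene ends at C3 and C7 and with C9-C3 and C7-C8 drawn as its double bonds. Two bonds form, the same two in both members: C7-C2 and C3-O1. C2-O1, C7-C8 and C9-C3 each drop to a single bond, and C8-C9 rises to a double bond. No link between two atoms breaks. The changed group stands on C9, an inner diene carbon that takes on no new partner, directly next to C3, which bonds to O1; the other neighbour of C9 is C8. Each product is a six-membered ring of O1, C2, C7, C8, C9 and C3, a dihydropyran with the thiophene ring on C2, a double bond between C8 and C9, and the cyano or methyl group on C9.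

The numbers compared are electronic energies at B3LYP-D3(BJ)/def2-SVP; the zero of both barriers is the separated molecules; two barriers that lie 1.0 kcal/mol or less apart count as too close to call; the energies in both media rest on the geometries optimised in the gas phase.

In the gas phase one finds a barrier of 18.9 kcal/mol for the cyano member and of 22.7 kcal/mol for the methyl member; the cyano member's is the lower by 3.8 kcal/mol.

In a conductor-like polarizable continuum model of toluene the calculation gives 19.5 kcal/mol for the cyano member and 23.6 kcal/mol for the methyl member; between the two lies a gap of 4.1 kcal/mol, the cyano member being the lower.

The change from the gas phase to the conductor-like model of toluene moves the cyano member's barrier by +0.6 kcal/mol and the methyl member's by +0.9 kcal/mol; with its sign, as the methyl member's barrier less the cyano member's, the gap reads +3.8 kcal/mol and then +4.1 kcal/mol: a move of 0.3 kcal/mol.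

Among 507 counted pairs that 515 reactions of the class form, a single barrier moves by a median of 0.5 kcal/mol, the gap of a pair by a median of 0.3 kcal/mol, signs left aside; eight of ten gaps keep within 0.7 kcal/mol; 355 of the pairs have a gap that is called in the gas phase: in the conductor-like model of toluene the order is kept in 337 of these, turned round in none and too close to call in 18; the count holds this pair too.

For a further pair of this class, the gap in the conductor-like model of toluene is usually found within 0.7 kcal/mol of the gap in the gas phase; against a gap's 0.3 kcal/mol, a barrier's own median move is 0.5 kcal/mol: more, but not twice as much; what is counted is how the change of medium carries through a pair, not the error of the continuum model.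

For this pair the gap's move is 0.3 kcal/mol: within the 0.7 kcal/mol of eight in ten; the pair's order holds: the cyano member has the lower barrier in the gas phase and in the conductor-like model of toluene.

How often such an estimate holds was counted on some computed cases of the class; for further cases it may hold less often.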